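`Cc1ccc([N:6]=[N+:8]=[N-:7])cc1.COC[CH:9]=[CH2:2]`

Student: When this azide adds to the alkene, where along the path does the top of the barrier come, and how do the two new bonds stand there?

Start with the ring of atoms in which the bonds change. It has five members: N6, N8 and N7 from the azide, C9 and C2 from the alkene. The azide is `Cc1ccc([N:6]=[N+:8]=[N-:7])cc1`. N6 carries the tolyl ring, N8 is the central nitrogen with the formal positive charge, and N7 is the terminal nitrogen with the formal negative charge. The alkene is `COC[CH:9]=[CH2:2]`. C9 bears the methoxymethyl group, and C2 is the unsubstituted methylene end. The product is `COC[C@H:9]1[N:6](c2ccc(C)cc2)[N:8]=[N:7][CH2:2]1`, a five-membered ring holding three nitrogens and two carbons.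

Now read off the drawn structures what has to happen. N6-C9 forms, and N7-C2 forms. These two new bonds close the ring. C9-C2 drops to a single bond, and N6-N8 drops to a single bond as well. In the product the only double bond left in the ring lies between N8 and N7.

That leaves the questions the drawing cannot settle. Where on the path does the transition state lie? How long are the two new bonds there, and what are their bond orders? Do the bonds change in one stage or in several? How high is the barrier?

Two conventions are needed for the walk along the path. For the bonds, by bond order is meant the Wiberg bond order in the IAO basis, by charge the IAO charge. For the energies, what follows is electronic energy at B3LYP-D3(BJ)/def2-SVP in the gas phase wherever nothing else is named, with each barrier counted from the complex of the two partners.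

Begin the walk at the top of the profile and look at the two gaps between nitrogen and carbon that are closing. In the calculation, 45% into the stretch of the path in which the bonds change, the electronic energy at B3LYP-D3(BJ)/def2-SVP in the gas phase stands at 17.9 kcal/mol above the complex of the two partners; N6-C9 is 2.19 Å long (bond order 0.31), N7-C2 is 2.09 Å long (0.39). This point is the saddle point itself: the transition state comes at 45% of the stretch of the path in which the bonds change. As for its character, judged by how far the bond changes have come, the transition state is early.

You also asked about the sequence of events. On that, along the path the bonds change in one stage. For each new bond the calculation marks a midpoint of its change: N6-C9 is half changed at 60% of the stretch of the path in which the bonds change, and N7-C2 is half changed at 52% of that stretch.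

Next, go to the product end of the stretch and look at the same two contacts again, now as ring bonds. There, 98% into the stretch of the path in which the bonds change, the electronic energy at B3LYP-D3(BJ)/def2-SVP in the gas phase stands at 12.3 kcal/mol below the complex of the two partners; N6-C9 is 1.64 Å long (bond order 0.87), N7-C2 is 1.51 Å long (0.97).

What remains is the height of the climb. The path's own level yields a barrier of 17.9 kcal/mol in electronic energy above the complex of the two partners at B3LYP-D3(BJ)/def2-SVP in the gas phase. An energy evaluated on the same geometries with the second method comes out as a barrier of 22.8 kcal/mol in electronic energy above the complex of the two partners at ωB97M-V/def2-TZVP//B3LYP-D3(BJ)/def2-SVP in the gas phase.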